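Which bonds change in `COC(=O)[c:9]1nc[cH:2][n:8][n:5]1.c1ccc([C:1]#[CH:6])nc1>>COC(=O)[c:9]1nc[cH:2][cH:6][c:1]1-c1ccccn1.[N:8]#[N:5]`, and how high is the barrier of this step?

C9-C1 and C2-C6 have to form, and C9-N5 and N8-C2 have to break. The step drawn here, read from left to right, is a Diels-Alder reaction of a triazine or pyridazine with an alkyne in which dinitrogen leaves in the same kinetic step. From the saddle point the path followed at this level leads down to the aromatic ring and dinitrogen and passes the bicyclic adduct's geometry without stopping at a minimum.

Take the partners one at a time. The triazine `COC(=O)[c:9]1nc[cH:2][n:8][n:5]1` is a six-membered ring of three nitrogens and three carbons. C9 carries the ester group, a methyl ester, and is bonded to N5 and to an unlabelled ring nitrogen. N5 is bonded to N8, and N8 to C2. C2 bears a hydrogen and is bonded to an unlabelled ring carbon, which also bears a hydrogen and is bonded to that unlabelled nitrogen. C9 and C2 stand opposite each other in the ring. The alkyne `[CH:6]#[C:1]c1ccccn1` is terminal: C6 bears a hydrogen, and C1 bears a pyridine ring, attached through the ring carbon next to that ring's nitrogen. C9-C1 joins the ester-bearing carbon to the pyridine-bearing alkyne carbon, and C2-C6 joins the two carbons that bear hydrogen. C1-C6, the triple bond of the alkyne, is a ring bond in the product. N5-N8, a ring bond of the triazine, is the triple bond of `N#N`. The product `COC(=O)[c:9]1nc[cH:2][cH:6][c:1]1-c1ccccn1` has a new six-membered pyridine ring, in which C9 bears the ester group, C1 bears the pyridine ring, and C2 and C6 bear a hydrogen each.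

In this class two molecules meet at the saddle point; level, geometries and harmonic frequencies: B3LYP-D3(BJ)/def2-SVP, gas phase; both barriers count from the separated molecules. To the electronic barrier is added the change in zero-point energy, the energy that a molecule's vibrations keep even at absolute zero. This step has an electronic barrier of 14.1 kcal/mol; with zero-point energy it stands at 14.6 kcal/mol: a correction of +0.5 kcal/mol. Four in five of 40 counted steps of the class show a correction from +0.4 kcal/mol to +1.1 kcal/mol, median +0.7 kcal/mol; this step's correction lies inside that range. For a further step of the class: its electronic barrier plus 0.7 kcal/mol, margin 0.4 kcal/mol: enough in at least four of five counted steps. Tried on this step: 14.1 kcal/mol and 0.7 kcal/mol add up to 14.8 kcal/mol; the calculation gives 14.6 kcal/mol: 0.2 kcal/mol off, inside the margin.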